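`COc1ccc([C:7]#[N+:6][CH2-:2])cc1.FC(F)(F)[C:5]#[CH:8]>>COc1ccc([C:7]2=[N:6][CH2:2][CH:8]=[C:5]2C(F)(F)F)cc1`

`COc1ccc([C:7]#[N+:6][CH2-:2])cc1.C[C:5]#[CH:8]>>COc1ccc([C:7]2=[N:6][CH2:2][CH:8]=[C:5]2C)cc1`

One class holds both reactions shown: taken from left to right as drawn, either one is a 1,3-dipolar cycloaddition of a nitrile ylide to an alkyne.

Same in both reactions: the nitrile ylide on the left-hand side. A para-methoxyphenyl ring sits on C7, C7 is triple-bonded to N6, and N6 is joined to the methylene end C2. The formal charges there are plus on N6 and minus on C2. Its partner on the left-hand side is a terminal alkyne, with C5 triple-bonded to C8 and a hydrogen on C8. Each left-hand side is two separate molecules, each right-hand side one.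

Two bonds form: C7-C5 and C2-C8, neither present on the left-hand side. C5-C8 is a triple bond on the left-hand side and a double bond on the right-hand side. The link from C7 to N6 is likewise triple on the left-hand side and double on the right-hand side. The formal charges on N6 and C2 are gone. No pair of atoms bonded on the left-hand side ends up unbonded. The product has a new ring of five members, one nitrogen and four carbons. Read round, it runs C7, N6, C2, C8, C5 and back to C7.

The one change of group is on C5: the trifluoromethyl member has a trifluoromethyl group there, the methyl member a methyl group. On the left-hand side that group sits directly on the alkyne carbon C5, an atom whose bonds change. On the right-hand side it sits on the ring carbon C5, which carries the new bond to C7 and the double bond to C8.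

At neither level is a structure relaxed again: reactants and products stand as optimised at B3LYP-D3(BJ)/def2-SVP; right-hand side less left-hand side, taken between the separate, relaxed molecules of the two sides: that is either member's reaction energy; a difference of 1.0 kcal/mol or less is too close to call; above that, the lower reaction energy is the more negative or less positive one; the reaction energies compared are electronic ones, for the gas phase.

At B3LYP/def2-SVP the trifluoromethyl member shows a reaction energy of -91.3 kcal/mol, the methyl member one of -82.5 kcal/mol; the two differ by 8.8 kcal/mol, with the trifluoromethyl member the lower.

At B3LYP-D3(BJ)/def2-SVP, -98.5 kcal/mol is computed as the reaction energy of the trifluoromethyl member, -89.4 kcal/mol as that of the methyl member: the trifluoromethyl member is lower in reaction energy by 9.1 kcal/mol.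

The difference, the methyl member's reaction energy less the trifluoromethyl member's, is what a formal exchange would cost or give: the methyl member's reaction forwards together with the trifluoromethyl member's backwards.

The trifluoromethyl member's reaction energy shifts by -7.2 kcal/mol between B3LYP/def2-SVP and B3LYP-D3(BJ)/def2-SVP; the methyl member's shifts by -6.9 kcal/mol; that takes the difference from +8.8 kcal/mol to +9.1 kcal/mol: a change of 0.3 kcal/mol.

Within the class (175 counted pairs from 187 reactions), a pair's difference changes by a median of 0.9 kcal/mol, against 7.1 kcal/mol for a reaction energy alone, both as sizes; in eight pairs out of ten the change is 1.7 kcal/mol or less; of 109 pairs with a lower member at B3LYP/def2-SVP, that member is still the lower at B3LYP-D3(BJ)/def2-SVP in 75, the other one in none, and the call is too close in 34; this pair was itself counted.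

On a further pair from this class, take the difference as it stands at B3LYP/def2-SVP and use that value at B3LYP-D3(BJ)/def2-SVP: eight pairs out of ten stay within 1.7 kcal/mol; in 75 of the 109 ranked pairs the lower member stays the same; one reaction energy alone shifts by 7.1 kcal/mol in the median, at least double the 0.9 kcal/mol of a difference; the counts compare one setting with the other and give no verdict on either level.

Carried over unchanged, this pair's difference would be off by 0.3 kcal/mol, within the 1.7 kcal/mol allowed; the trifluoromethyl member stays the lower member, at B3LYP/def2-SVP and at B3LYP-D3(BJ)/def2-SVP.

How often such an estimate holds was counted on some computed cases of the class; for further cases it may hold less often.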